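In `CC[C@H:8]([C:1](=O)[CH:5]=[N+:4]=[N-:6])C(C)(C)C` the carbonyl carbon C1 has two carbon neighbours. On one side stands C5, which carries one hydrogen and the diazo unit N4 and N6, with its formal plus on N4 and its formal minus on N6. On the other side stands C8, which carries a hydrogen, an ethyl group and a tert-butyl group. The step as drawn is `CC[C@@H:8](C(C)(C)C)[C:1](=O)[CH:5]=[N+:4]=[N-:6]>>CC[C@@H:8](C(C)(C)C)[CH:5]=[C:1]=O.[N:4]#[N:6]`. As drawn, from left to right, this step is a Wolff rearrangement. Reading the drawing, C8-C1 and C5-N4 break, C8-C5 forms, C1-C5 rises to a double bond and N4-N6 rises to a triple bond.

The forecaster reasoned that C8 should migrate readily as the nitrogen pair departs in one motion. The forecaster pictured C8 as electron rich and polarizable. It thought that dinitrogen should be an excellent leaving group and that much of the bonding should be conserved along the path. The forecaster expected the branched group on C8 to bring the barrier a little below that of a simple methyl migrator. The forecaster argued that the triple bond of dinitrogen should dominate the reaction energy. It reasoned that trading the charged diazo unit for a neutral ketene should also pay. The forecaster expected some cost from the lost conjugation between carbonyl and diazo group, but it concluded that the net should be downhill.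

Now for the height of the climb. Unless something else is named, an energy here is an electronic energy at ωB97M-V/def2-TZVP on geometries from B3LYP-D3(BJ)/def2-SVP in the gas phase, and a barrier is counted from the reactant at its lowest located minimum. The calculation finds a barrier of 32.8 kcal/mol in electronic energy above the reactant at its lowest located minimum at ωB97M-V/def2-TZVP//B3LYP-D3(BJ)/def2-SVP in the gas phase. The blind forecast of 28.0 kcal/mol for the barrier in electronic energy above the reactant at its lowest located minimum at ωB97M-V/def2-TZVP//B3LYP-D3(BJ)/def2-SVP in the gas phase was 4.8 kcal/mol too low.

One molecule goes in on the left of this step. Its path starts from a minimum of its own, and counting from that point yields a barrier of 32.8 kcal/mol in electronic energy above the minimum at the reactant end of the path at ωB97M-V/def2-TZVP//B3LYP-D3(BJ)/def2-SVP in the gas phase.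

Next comes the method, with the geometries kept: the barrier in electronic energy above the reactant at its lowest located minimum in the gas phase, always with the saddle point and the minima on both sides as optimised at B3LYP-D3(BJ)/def2-SVP, comes to 42.6 kcal/mol at B3LYP-D3(BJ)/def2-SVP, 40.0 kcal/mol at B3LYP/6-31G(d), 39.3 kcal/mol at M06-2X/6-31G(d), 43.4 kcal/mol at ωB97X-D/def2-SVP and 32.8 kcal/mol at ωB97M-V/def2-TZVP. Three comparisons start from the method of the geometries. For the first, in electronic energy in the gas phase, the change from B3LYP-D3(BJ)/def2-SVP to B3LYP/6-31G(d)//B3LYP-D3(BJ)/def2-SVP lowers the barrier, counted from the reactant at its lowest located minimum, by 2.6 kcal/mol. Second, in electronic energy in the gas phase, the change from B3LYP-D3(BJ)/def2-SVP to M06-2X/6-31G(d)//B3LYP-D3(BJ)/def2-SVP lowers the barrier, counted from the reactant at its lowest located minimum, by 3.3 kcal/mol. Third, in electronic energy in the gas phase, the change from B3LYP-D3(BJ)/def2-SVP to ωB97X-D/def2-SVP//B3LYP-D3(BJ)/def2-SVP moves the barrier, counted from the reactant at its lowest located minimum, by 0.8 kcal/mol, which counts as about the same.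

Solvent comes last. Going from the gas phase to a conductor-like polarizable continuum model of acetonitrile at B3LYP-D3(BJ)/def2-SVP, in electronic energy, moves the barrier, counted from the reactant at its lowest located minimum, by 0.5 kcal/mol, which counts as about the same. In the second treatment of that solvent, going from the gas phase to the SMD (solvation model based on density) continuum model of acetonitrile at B3LYP-D3(BJ)/def2-SVP, in electronic energy, moves the barrier, counted from the reactant at its lowest located minimum, by 0.0 kcal/mol, which counts as about the same. Going from the gas phase to a conductor-like polarizable continuum model of toluene at B3LYP-D3(BJ)/def2-SVP, in electronic energy, moves the barrier, counted from the reactant at its lowest located minimum, by 0.3 kcal/mol, which counts as about the same. In its second treatment, going from the gas phase to the SMD (solvation model based on density) continuum model of toluene at B3LYP-D3(BJ)/def2-SVP, in electronic energy, moves the barrier, counted from the reactant at its lowest located minimum, by 0.6 kcal/mol, which counts as about the same.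

Where does the step lead? The path shows a reaction energy in electronic energy between the minima at the two ends of the path at ωB97M-V/def2-TZVP//B3LYP-D3(BJ)/def2-SVP in the gas phase that comes to -33.5 kcal/mol. The step has a reaction energy in electronic energy between the minima at the two ends of the path at B3LYP-D3(BJ)/def2-SVP in the gas phase that comes to -23.1 kcal/mol. The calculation adds a reaction energy in electronic energy between the separate, relaxed molecules of the two sides at ωB97M-V/def2-TZVP//B3LYP-D3(BJ)/def2-SVP in the gas phase that comes to -32.4 kcal/mol. The blind forecast of -35.0 kcal/mol for the reaction energy in electronic energy between the separate, relaxed molecules of the two sides at ωB97M-V/def2-TZVP//B3LYP-D3(BJ)/def2-SVP in the gas phase was 2.6 kcal/mol too low.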